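Read the two reactants as drawn. In `N[C:6](O)=[O:1]` the carbon C6 carries an amino group, a hydroxyl group and the doubly bonded oxygen O1. In `C[O:5][CH:2](C)C` the ether oxygen O5 sits between a methyl group and C2, and C2 bears two methyl groups and one hydrogen. The product `C[O:5][C:6](N)(O)[O:1][CH:2](C)C` has C6 with four single bonds. To get there, O5-C6 forms, C2-O1 forms and C2-O5 breaks, while C6-O1 drops to a single bond. The reacting atoms O1, C2, O5 and C6 form a ring of four atoms at the transition state.

The forecaster reasoned that a four-membered ring would force both oxygens to the same side of C2, which it thought very unfavourable for a saturated carbon. It reasoned that nothing activates the ether oxygen and that the amino and hydroxyl groups should make C6 a poor electrophile. The forecaster expected the two methyl groups on C2 to support some cationic character, which should take a little off a barrier it expected to be very high. The forecaster argued that C2-O5 should be strongly stretched, since cleavage would have to go far before C2 could accept O1. It reasoned that methoxide character on O5 would draw that oxygen to C6, so that O5-C6 should be well developed. Between these two bonds the forecaster expected the breaking one to be further along, because it thought a cationic secondary carbon should favour dissociation.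

The energies are electronic energies at B3LYP-D3/TZVP in the gas phase, each side as the set optimised it, each molecule on its own: the energies and the saddle point come from the RGD1 data set, which assigned the saddle point to this reaction with a trained classifier and reports no path followed from it at a DFT level. Ours are the bond orders (Wiberg, IAO basis) and the IAO charges, at B3LYP-D3(BJ)/def2-SVP on the set's geometries.

The optimised saddle point shows lengths of 1.55 Å for O5-C6 and 2.40 Å for C2-O1 and 2.22 Å for C2-O5 at the transition state. For the new bond at C6, the forecast of 1.60 Å for O5-C6 was 0.05 Å too long, which counts as a hit. The forecast of 2.10 Å for C2-O5 was 0.12 Å too short, which counts as a hit. How far has each bond come? In shares of bond order, O5-C6 stands at 74% of its change in bond order, and C2-O5 stands at 73% of its change in bond order. On that pair, the blind forecast that C2-O5 would be further along than O5-C6 at the transition state stays open: the calculation does not settle it. The third bond is C2-O1: C2-O1 stands at 29% of its change in bond order at the transition state, and at the transition state, C2-O5 is further along than C2-O1. The carbonyl bond has a bond order of 1.32 for C6-O1 at the transition state. The transition state is central.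

Now the energies. The calculation finds a barrier of 66.8 kcal/mol above the separate reactants. Regarding this height, the blind forecast of 80.0 kcal/mol for the barrier was 13.2 kcal/mol too high. The two sides differ by a 4.8 kcal/mol reaction energy. The way back has a reverse barrier of 62.0 kcal/mol above the product. A second calculation, at the more reliable ωB97M-V/def2-TZVP//B3LYP-D3(BJ)/def2-SVP and with each molecule at its lowest located minimum, gives this step a forward barrier of 78.2 kcal/mol.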